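Here is the step as drawn: `Fc1ccc([Se@:1]([CH2:2][CH3:4])=[O:7])cc1>>[CH2:4]=[CH2:2].Fc1ccc([Se:1][OH:7])cc1`. The forecaster reasoned at first sight that the oxygen on selenium would reach across for a hydrogen on the end carbon.

The drawing itself settles the atoms. Selenium carries three groups in the reactant: the para-fluorophenyl ring, the oxygen O7 and the ethyl group. Fluorine sits opposite selenium on the ring, and no bond of that ring changes. C2 is the ethyl carbon on selenium, and C4 is the end carbon that holds H4. Reading the two sides of the arrow, H4-O7 forms, H4-C4 breaks and C2-Se1 breaks. C4-C2 rises to a double bond, so both ethyl carbons leave as ethylene, and Se1-O7 drops to a single bond. Selenium keeps the aryl ring and an oxygen that now carries H4.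

The step drawn here, read from left to right, is a selenoxide syn elimination.

The forecaster thought the ring would tune selenium only mildly. The forecaster reasoned that the ring should make the oxygen slightly less basic and should nudge the barrier up a little. The forecaster judged the ethyl group an unassisted parent case, with plain hydrogens on C4 and nothing to help the new alkene. The forecaster expected the step to run readily near ambient temperature, and it inferred its barrier from that.

For the transition state, C2-Se1 was thought to be weak and long, so the forecaster expected it to stretch easily. It reasoned that this bond would be noticeably stretched but would stay unbroken. The forecaster pictured the hydrogen partway along its transfer, with H4-C4 somewhat stretched and a firm guess for the H4-O7 distance. The forecaster concluded that moderate lengthening at selenium and a hydrogen roughly midway should give a central transition state.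

Turning now to the calculation, the level is B3LYP-D3(BJ)/def2-TZVP//B3LYP-D3(BJ)/def2-SVP in the gas phase and the energies are given in enthalpy, unless something else is named; a barrier is counted from the minimum at the reactant end of the path. How high is the climb from the starting selenium compound? The calculation gives a barrier in enthalpy above the minimum at the reactant end of the path at B3LYP-D3(BJ)/def2-TZVP//B3LYP-D3(BJ)/def2-SVP in the gas phase that comes to 18.2 kcal/mol. The blind forecast of 22.0 kcal/mol for the barrier in enthalpy above the minimum at the reactant end of the path at B3LYP-D3(BJ)/def2-TZVP//B3LYP-D3(BJ)/def2-SVP in the gas phase lies 3.8 kcal/mol over the calculated value. The step as a whole comes with a reaction energy of 0.3 kcal/mol in enthalpy between the minima at the two ends of the path at B3LYP-D3(BJ)/def2-TZVP//B3LYP-D3(BJ)/def2-SVP in the gas phase.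

What happens to the bond that holds the ethyl group on selenium? The optimised structure starts from C2-Se1 measuring 2.00 Å at the reactant end of the path, and the climb takes it to C2-Se1 measuring 2.51 Å at the transition state. The forecast of 2.40 Å for C2-Se1 is 0.11 Å shorter than the calculated value and counts as a hit.

And the hydrogen on its way from carbon to oxygen? It starts on carbon, with H4-C4 measuring 1.10 Å at the reactant end of the path. On its way over, the computed geometry has H4-C4 measuring 1.32 Å at the transition state and H4-O7 measuring 1.31 Å. The forecast of 1.30 Å for H4-O7 is 0.01 Å shorter than the calculated value and counts as a hit. The finished selenium product then has H4-O7 measuring 0.98 Å at the product end of the path. The saddle point also carries an angle H4-C4-C2-Se1 of -3° at the transition state.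

Distances are one way to follow the bonds, and electrons are another. By bond order is meant the Wiberg bond order in the IAO basis, by charge the IAO charge, at B3LYP-D3(BJ)/def2-SVP. By that count the saddle point has H4-O7 with a bond order of 0.39 at the transition state and H4-C4 with a bond order of 0.50. Beside these stand C2-Se1 with a bond order of 0.44 and C4-C2 with a bond order of 1.37.

What do the atoms at the heart of the change carry? The calculated charges in the starting compound are 1.09 e on Se1 at the reactant end of the path and -0.87 e on O7. Over the climb these become 0.72 e on Se1 at the transition state and -0.71 e on O7. The travelling hydrogen has 0.15 e on H4 at the reactant end of the path, then 0.23 e on H4 at the transition state.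

How far has each bond come? H4-O7 has covered 46% of the way to its product bond order. Of the two bonds that break, H4-C4 has covered 48% of the way to its product bond order, and C2-Se1 has covered 49% of the way to its product bond order. On average the three forming and breaking bonds stand at 48% of their change in bond order. As for the overall look of the saddle point, the blind forecast that the transition state would be central holds: this is a central transition state.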